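I start with what is drawn. The step is `O=[C:8]=[CH:3]/[CH:6]=[CH:5]\[CH:9]=[CH:7]/c1ccco1>>O=[C:8]1[CH:3]=[CH:6][CH:5]=[CH:9][C@H:7]1c1ccco1`. C8 is the central carbon of the ketene group: it bears the oxygen and a double bond to C3. C7 stands at the other end of the chain. It bears the furan ring, one hydrogen and a double bond to C9. The furan ring is joined to C7 through the carbon next to its oxygen. None of the furan atoms carries a label. I read the chain off atom by atom: C8, C3, C6, C5, C9, C7. Each of C3, C6, C5 and C9 bears one hydrogen. The double bond C6-C5 is drawn cis. In the reactant the one ring is the furan. The product holds a second ring, a six-membered carbon ring. C8 keeps the oxygen. C7 keeps the furan ring and its hydrogen, and it is drawn as a stereocentre.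

As drawn, from left to right, this step is a six-electron ring closure of a dienylketene to a cyclohexa-2,4-dienone.

One bond forms: C8-C7. C8-C3 drops to a single bond. C3-C6 rises to a double bond. C6-C5 drops to a single bond. C5-C9 rises to a double bond. C9-C7 drops to a single bond. That settles the drawing.

Now I fix my terms. The level is B3LYP-D3(BJ)/def2-SVP in the gas phase and the energies are given in electronic energy, unless something else is named; a barrier is counted from the minimum at the reactant end of the path. By bond order is meant the Wiberg bond order in the IAO basis. The path has a single stage.

Where does the transition state lie? The transition state lies at 41% of the stretch of the path in which the bonds change. I look at C8-C7 there. At 41% of the stretch of the path in which the bonds change the electronic energy at B3LYP-D3(BJ)/def2-SVP in the gas phase is 12.1 kcal/mol above the minimum at the reactant end of the path, with C8-C7 at 2.20 Å (bond order 0.30).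

How high is the barrier? The climb comes out as a barrier of 12.1 kcal/mol in electronic energy above the minimum at the reactant end of the path at B3LYP-D3(BJ)/def2-SVP in the gas phase. Beside it the calculation has a barrier of 15.7 kcal/mol in electronic energy above the minimum at the reactant end of the path at ωB97M-V/def2-TZVP//B3LYP-D3(BJ)/def2-SVP in the gas phase.

How far has the bond change come at the transition state? Judged by how far the bond change has come at the transition state, 32% (under 40% early, over 60% late), the transition state is early; the per cent of the stretch says where it lies on the way, which is another measure.

Where on the stretch does C8-C7 reach the middle of its change? C8-C7 reaches half of its change at 53% of the stretch of the path in which the bonds change.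

Next I look at C8-C7 once more. At 77% of the stretch of the path in which the bonds change the electronic energy at B3LYP-D3(BJ)/def2-SVP in the gas phase is 1.6 kcal/mol below the minimum at the reactant end of the path, with C8-C7 at 1.83 Å (bond order 0.73).

The point at 77% of that stretch is not the path's end: its energy stands 19.6 kcal/mol above the minimum at the product end of the path. The calculation gives a reaction energy in electronic energy between the minima at the two ends of the path at B3LYP-D3(BJ)/def2-SVP in the gas phase that comes to -21.2 kcal/mol.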